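The forecaster's first thought, on seeing the structures, would be that a four-membered ring of reacting atoms should cost a great deal. Let us put the reaction on the board so that we all look at the same atoms: `N[NH:8][C:3](=O)[O:2][CH2:9]O>>N[NH:8][CH2:9]O.O=[C:3]=[O:2]`. In the reactant `N[NH:8][C:3](=O)[O:2][CH2:9]O`, N8 is bonded to the carbonyl carbon C3, C3 to the ester oxygen O2, and O2 to the methylene carbon C9, which also bears a hydroxyl group. On the product side we have `N[NH:8][CH2:9]O` and `O=[C:3]=[O:2]`. Between the two pictures C9-N8 forms, C9-O2 breaks and N8-C3 breaks. The four atoms N8, C3, O2 and C9 make up the ring at the saddle point.

Now the reasoning from the structures alone. The forecaster reasoned that overlap for the new bond would be poor while the old bonds were still partly intact. It thought that two substituents should ease the cost. The forecaster argued that the hydroxyl oxygen on C9 would share the positive charge expected to develop on that carbon. The forecaster held that the amino group on N8 should make the lone pair of that nitrogen available for attack on C9. The forecaster pictured a polarised ion pair held within the ring. Even with that help it expected a demanding climb, since it assumed that no other reagent would assist. For the geometry, the forecaster expected C9-O2 to be clearly stretched and expected N8-C3 to be stretched as well, though to a shorter distance. It reasoned that the carbon dioxide fragment would still be in the act of leaving while the new bond would be only partly made. The forecaster judged that the transition state should be central.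

We turn to the geometry of the calculation. The saddle point shows 2.35 Å for C9-N8 and 2.33 Å for C9-O2 and 1.49 Å for N8-C3 at the transition state. To ask how much bonding is left in the ring we need a convention: charges are IAO charges and bond orders are Wiberg bond orders in the IAO basis, at B3LYP-D3(BJ)/def2-SVP on the data set's geometries. The calculation gives C9-N8 with a bond order of 0.25 at the transition state and C9-O2 with a bond order of 0.25. Setting the two breaking bonds side by side, the bond order of N8-C3 at the transition state, 0.86, is larger than that of C9-O2, 0.25. On how far each has come: C9-O2 has made 74% of its change in bond order at the transition state, and N8-C3 has made 27% of its change in bond order. For the new bond, C9-N8 has made 25% of its change in bond order. For the ring as a whole, on average the three forming and breaking bonds stand at 42% of their change in bond order. On the methylene carbon the calculation gives a charge of 0.12 e on C9, and on the ester oxygen a charge of -0.56 e on O2.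

Now we need energies, and again a convention: what follows is electronic energy at B3LYP-D3/TZVP in the gas phase wherever nothing else is named, with each barrier counted from the reactant as the data set optimised it on its own. The energies are the RGD1 data set's own, at B3LYP-D3/TZVP; the set assigned the saddle point to this reaction with a trained classifier and reports no path followed from it at a DFT level; bond orders and charges are ours, at B3LYP-D3(BJ)/def2-SVP on the data set's geometries. The calculation gives a 61.2 kcal/mol barrier in electronic energy at B3LYP-D3/TZVP in the gas phase (above the reactant as the data set optimised it on its own). For the balance of the two sides it gives a reaction energy of 5.9 kcal/mol in electronic energy at B3LYP-D3/TZVP in the gas phase (between the molecules of the two sides, each as the data set optimised it on its own). For the way back it gives a 55.3 kcal/mol reverse barrier in electronic energy at B3LYP-D3/TZVP in the gas phase (above the separate products, each as the data set optimised it on its own).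

That leaves the verdicts, item by item. On the height of the climb: the blind forecast of 40.0 kcal/mol for the barrier in electronic energy at B3LYP-D3/TZVP in the gas phase (above the reactant as the data set optimised it on its own) came out 21.2 kcal/mol too low. On the bond between the methylene carbon and the ester oxygen: the blind forecast of 2.05 Å for C9-O2 at the transition state came out 0.28 Å too short. On the bond between the nitrogen and the carbonyl carbon: the forecast of 1.85 Å for N8-C3 came out 0.36 Å too long. On where the saddle point stands: the blind forecast that the transition state would be central holds: the saddle point is central.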